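`CCC(=O)[C@H:1]([CH:8]=[CH2:2])[N+:4](C)(C)[O-:6]>>CCC(=O)/[CH:1]=[CH:8]\[CH2:2][O:6][N:4](C)C`

`COC(OC)[C@H:1]([CH:8]=[CH2:2])[N+:4](C)(C)[O-:6]>>COC(OC)/[CH:1]=[CH:8]\[CH2:2][O:6][N:4](C)C`

One class holds both reactions shown: taken from left to right as drawn, either one is a [2,3]-Meisenheimer rearrangement of an allylic amine oxide.

The propanoyl member and the dimethoxymethyl member share the same five labelled reacting atoms: C1, C8, C2, N4 and O6. On the left-hand side of each stands an amine oxide. There, C1 carries one hydrogen, the varied group, N4 and C8, and C8 is double-bonded to the terminal methylene carbon C2. N4 bears two methyl groups and O6, with a formal positive charge on N4 and a formal negative charge on O6. On the right-hand side of each stands an uncharged open chain running from C1 through C8 and C2 to O6 and then N4. C2-O6 is a new bond, and C1-N4 is lost. C8-C1 rises to a double bond, and C2-C8 drops to a single bond. The propanoyl member has a carbonyl carbon bonded to C1, and that carbon carries an ethyl group. The dimethoxymethyl member has in its place a carbon bearing one hydrogen and two methoxy groups. On the left-hand side this group sits on C1, an atom whose bonds change. On the right-hand side it again sits on C1, now at one end of the new double bond, and C2, O6 and N4 lie two, three and four bonds from C1.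

A reaction energy is, for both members, the difference between the reactant and the product, each at its lowest located minimum, left-hand side subtracted from right-hand side; two reaction energies within 1.0 kcal/mol of each other are too close to call; otherwise the more negative one is named as the lower; the same structures, those optimised at B3LYP-D3(BJ)/def2-SVP, are used at both levels; the reaction energies compared are electronic ones, for the gas phase. At B3LYP-D3(BJ)/def2-SVP the reaction energy of the propanoyl member is -17.3 kcal/mol and that of the dimethoxymethyl member -16.1 kcal/mol; the two differ by 1.2 kcal/mol, with the propanoyl member the lower. At B3LYP-D3(BJ)/def2-TZVP, -14.5 kcal/mol is computed as the reaction energy of the propanoyl member, -12.5 kcal/mol as that of the dimethoxymethyl member; the propanoyl member's reaction energy is the lower of the two, by 2.0 kcal/mol. The difference, the dimethoxymethyl member's reaction energy less the propanoyl member's, is itself a reaction energy: that of a formal exchange, the dimethoxymethyl member's reaction run forwards and the propanoyl member's run backwards. As the level changes, the propanoyl member's reaction energy shifts by +2.8 kcal/mol, the dimethoxymethyl member's by +3.6 kcal/mol; with its sign, the difference is +1.2 kcal/mol before and +2.0 kcal/mol after the change, 0.8 kcal/mol apart. Within the class (128 counted pairs from 81 reactions), a pair's difference changes by a median of 0.5 kcal/mol, against 3.6 kcal/mol for a reaction energy alone, both as sizes; in eight pairs out of ten the change is 0.9 kcal/mol or less; a lower member can be named at B3LYP-D3(BJ)/def2-SVP in 81 pairs: at B3LYP-D3(BJ)/def2-TZVP the same member is lower in 72, the other in none, and the call is too close in 9; the pairs counted for the class include this pair. If a pair is a new one of this class, the difference at B3LYP-D3(BJ)/def2-SVP is kept as the estimate at B3LYP-D3(BJ)/def2-TZVP, with 0.9 kcal/mol either way covering eight cases out of ten; the ranking is kept in 72 of 81 ranked pairs; single reaction energies are shifted at least twice as much, 3.6 kcal/mol against 0.5 kcal/mol in the median; agreement between the two settings is counted; the accuracy of either level is a separate matter. For this pair the rule is off by 0.8 kcal/mol, a miss within the 0.9 kcal/mol that covers eight pairs in ten; the ranking is the same both times: the propanoyl member lies lower at B3LYP-D3(BJ)/def2-SVP and at B3LYP-D3(BJ)/def2-TZVP.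

How often such an estimate holds was counted on some computed cases of the class; for further cases it may hold less often.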